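The alcohol `[OH:7][CH2:3]C(F)F` has C3 bonded to O7, H3 and a difluoromethyl group. The ketone `[O:8]=[C:2](c1cc(F)cc(F)c1)C(F)F` has its carbonyl carbon C2 bonded to O8, a difluoromethyl group and a 3,5-difluorophenyl ring; the ketone `[O:8]=[C:2](c1ccco1)C(F)F` has a 2-furyl ring in that place. The one change is that ring, directly on C2, an atom where a new bond forms.

The reaction as drawn for the first member is `FC(F)[CH2:3][OH:7].Fc1cc(F)cc([C:2](C(F)F)=[O:8])c1>>FC(F)[CH:3]=[O:7].Fc1cc(F)cc([C@H:2](C(F)F)[OH:8])c1`. H3-C2 and H7-O8 form, while H3-C3 and O7-H7 break. C3-O7 gains double-bond character, and C2-O8 drops to a single bond.

What would each ring do to C2? The forecaster reasoned that the two fluorines would pull electron density away from C2 through the sigma framework and that they could feed none back into the carbonyl. The 2-furyl ring was expected to push density from its ring oxygen into the carbonyl, and that would stabilise the ketone and make C2 less electrophilic. The forecaster reasoned that this member would also lose more conjugation as C2 rehybridised. The forecaster expected the 3,5-difluorophenyl member to have the lower barrier, and it guessed a definite gap between the two.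

The setting, unless another is named: electronic energy, ωB97M-V/def2-TZVP//B3LYP-D3(BJ)/def2-SVP, the gas phase, with a barrier measured from the separated molecules. As for the order of the two members, the blind forecast that the 3,5-difluorophenyl member would have the lower barrier holds: the barrier in electronic energy above the separated molecules at ωB97M-V/def2-TZVP//B3LYP-D3(BJ)/def2-SVP in the gas phase for the 3,5-difluorophenyl member, 33.2 kcal/mol, is lower than that for the 2-furyl member, 34.8 kcal/mol. The blind forecast of 2.5 kcal/mol for the gap by which the 3,5-difluorophenyl member would lie below the other, both barriers taken in electronic energy above the separated molecules at ωB97M-V/def2-TZVP//B3LYP-D3(BJ)/def2-SVP in the gas phase, came out 0.9 kcal/mol too large, which counts as a hit. With the ring changed, the barrier in electronic energy above the separated molecules at ωB97M-V/def2-TZVP//B3LYP-D3(BJ)/def2-SVP in the gas phase of the 2-furyl member lies 1.6 kcal/mol above that of the 3,5-difluorophenyl member.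

How far has each bond come at the saddle point? The bond orders are of Wiberg's kind, in the IAO basis and the charges are IAO charges, at B3LYP-D3(BJ)/def2-SVP. The hydrogen H3 passes between C3 and C2, the carbon that bears the ring: at the transition state of the 3,5-difluorophenyl member, H3-C3 and H3-C2 are about equally far along, and at the transition state of the 2-furyl member, H3-C3 and H3-C2 are about equally far along. The hydrogen H7 passes between O7 and O8: at the transition state of the 3,5-difluorophenyl member, H7-O8 and O7-H7 are about equally far along, and H7-O8 and O7-H7 are about equally far along at the transition state of the 2-furyl member. The two members are about the same in the share of its change in bond order that H3-C2 has made, the share of its change in bond order that H7-O8 has made, the share of its change in bond order that H3-C3 has made, the share of its change in bond order that O7-H7 has made, the charge on H3, the charge on C3, the charge on O7, the charge on H7, the charge on C2 and the charge on O8, all at the transition state. Along the path, the transition state is central in both members.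

Where does the step end? The reaction energy in electronic energy between the separate, relaxed molecules of the two sides at ωB97M-V/def2-TZVP//B3LYP-D3(BJ)/def2-SVP in the gas phase for the 3,5-difluorophenyl member, 5.2 kcal/mol, is lower than that for the 2-furyl member, 7.3 kcal/mol.

The method behind the geometries has its own pair of barriers: the barrier in electronic energy above the separated molecules at B3LYP-D3(BJ)/def2-SVP in the gas phase for the 2-furyl member, 24.4 kcal/mol, is higher than that for the 3,5-difluorophenyl member, 22.7 kcal/mol.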